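Question: the diene `N#C[C:2]1=[CH:7][CH:1]=[CH:3]C1` and the alkene `N#C[CH:8]=[CH2:9]` can join in four ways; which bonds does each way make, how far have they come at the transition state, and how do the four barriers compare?

Start with the groups on the reacting atoms. The diene is a five-membered ring with one methylene group. Its two termini are C2 and C3. C2 carries a cyano group, and C3 carries a hydrogen. Between them lie C7 and C1, each with a hydrogen. In the alkene, C8 carries a cyano group and C9 is a methylene end.

Two bonds form in every case, and the reacting atoms form a ring of six atoms at the transition state. The fork lies in the pairing of the ends. On the two ortho paths C2-C8 forms and C3-C9 forms, so the two carbons with cyano groups become neighbours in the product. On the two meta paths C2-C9 forms and C3-C8 forms, so C2 is joined to the methylene end. Each pairing comes as an endo and an exo variant. The four products are `N#C[C@@H:8]1[CH2:9][C@H:3]2[CH:1]=[CH:7][C@:2]1(C#N)C2` for exo ortho, `N#C[C@H:8]1[CH2:9][C@@:2]2(C#N)[CH:7]=[CH:1][C@@H:3]1C2` for endo meta, `N#C[C@H:8]1[CH2:9][C@H:3]2[CH:1]=[CH:7][C@:2]1(C#N)C2` for endo ortho and `N#C[C@@H:8]1[CH2:9][C@@:2]2(C#N)[CH:7]=[CH:1][C@@H:3]1C2` for exo meta. In all of them C7-C1 rises to a double bond, and C2-C7, C1-C3 and the alkene bond of C8 and C9 each drop to a single bond.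

What would one expect from the structures alone? The forecaster reasoned that both partners are poor in electrons, so the four barriers should lie close together. The forecaster argued that the ortho pairing would set two polar cyano groups side by side and would join the more substituted ends of both partners. It reasoned that the meta pairing would avoid both, so the meta barriers should lie below the ortho ones. Within each pairing the forecaster expected that the endo variant would gain a little from the cyano group of the alkene lying near C7-C1. The exo ortho path should then combine both drawbacks.

Now the energies, with the convention stated once: unless something else is named, an energy here is an electronic energy at ωB97M-V/def2-TZVP on geometries from B3LYP-D3(BJ)/def2-SVP in the gas phase, and a barrier is counted from the separated molecules. On the ranking, the blind forecast that the barriers would rise in the order the endo meta path, the exo meta path, the endo ortho path and the exo ortho path holds as far as the calculation tells them apart: in rising order of the barrier in electronic energy above the separated molecules at ωB97M-V/def2-TZVP//B3LYP-D3(BJ)/def2-SVP in the gas phase: the endo meta path, 16.2 kcal/mol, and the endo ortho path, 16.3 kcal/mol, and the exo meta path, 16.3 kcal/mol, about the same; the exo ortho path, 17.6 kcal/mol.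

For the two endo paths, the barrier in electronic energy above the separated molecules at ωB97M-V/def2-TZVP//B3LYP-D3(BJ)/def2-SVP in the gas phase of the endo ortho path and that of the endo meta path lie 0.1 kcal/mol apart, which counts as about the same. Accordingly, the endo meta path and the endo ortho path lie too close to name a winner. Set against exo ortho, the barrier in electronic energy above the separated molecules at ωB97M-V/def2-TZVP//B3LYP-D3(BJ)/def2-SVP in the gas phase of the endo meta path lies 1.4 kcal/mol below that of the exo ortho path.

Next, how far the new bonds have come at each transition state. One definition is needed: by bond order is meant the Wiberg bond order in the IAO basis, at B3LYP-D3(BJ)/def2-SVP. On the exo ortho path, C2-C8 stands at 28% of its change in bond order at the transition state of the exo ortho path, while C3-C9 stands at 50% of its change in bond order. The endo ortho path can be asked the same thing: C2-C8 stands at 28% of its change in bond order at the transition state of the endo ortho path, and C3-C9 stands at 50% of its change in bond order. For the sequence within that pair of bonds, C3-C9 is further along than C2-C8 at the transition state of the endo ortho path. On the endo meta path, C2-C9 stands at 44% of its change in bond order at the transition state of the endo meta path, and C3-C8 stands at 37% of its change in bond order. The exo meta path has its own pair of values: C2-C9 stands at 44% of its change in bond order at the transition state of the exo meta path, and C3-C8 stands at 37% of its change in bond order.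

The evenness of the two bonds is gathered in one index for all four paths, in rising order of the synchronicity at the transition state: the endo ortho path, 0.72, and the exo ortho path, 0.73, about the same; the endo meta path, 0.91, and the exo meta path, 0.91, about the same.

As to the position along the path, the transition state of the endo ortho path is early, and the transition state of the endo meta path is central.

What remains is the energy of the four products relative to the starting molecules. The calculation places them in rising order of the reaction energy in electronic energy between the separate, relaxed molecules of the two sides at ωB97M-V/def2-TZVP//B3LYP-D3(BJ)/def2-SVP in the gas phase: the endo meta path, -28.2 kcal/mol, and the exo meta path, -28.1 kcal/mol, about the same; the endo ortho path, -27.0 kcal/mol, and the exo ortho path, -26.3 kcal/mol, about the same.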